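Question: which bonds change in `CO[C:1]1=[C:4](C2OCCO2)[C@H:9]2CC[C@@H:8]1[C:5]2=[O:3]>>CO[C:1]1=[CH:8]CC[CH:9]=[C:4]1C1OCCO1.[C-:5]#[O+:3]`, and what is the barrier of this step?

The step drawn here, read from left to right, is a cheletropic loss of carbon monoxide from a cyclic ketone to a diene.

The bonds to be broken are C9-C5 and C8-C5, and the bonds to be made are the two new double bonds, C9-C4 and C1-C8. The reactant is a bicyclic ketone. Its six-membered carbocycle runs from C1 to C4, on to C9, through two methylene carbons to C8 and back to C1. C5, the carbonyl carbon, spans this ring as a one-atom bridge between C9 and C8, and each of these two bridgehead carbons carries one hydrogen. Both bonds that break end at C5, whose third partner is O3. The ring double bond of the reactant lies between C1 and C4. C1 carries a methoxy group, and C4 carries a dioxolane ring, bound through the ring carbon that stands between its two oxygens. On the product side, C4-C1 drops to a single bond. C1 and C4 are now the inner carbons of the diene and C8 and C9 its outer ones, with the two methylene carbons closing the six-membered ring between C8 and C9. The methoxy group and the dioxolane ring therefore sit on the inner carbons. C5 and O3 leave as carbon monoxide, drawn with a formal negative charge on C5 and a formal positive charge on O3, and C5-O3 rises to a triple bond.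

Every structure stays as optimised in the gas phase; a solvent model changes the energy alone; every barrier here is an electronic energy at B3LYP-D3(BJ)/def2-SVP; the zero of every barrier is the reactant at its lowest located minimum. The barrier of this step is 36.7 kcal/mol in a conductor-like polarizable continuum model of acetonitrile, 37.8 kcal/mol in the SMD (solvation model based on density) continuum model of acetonitrile, and the shift is +1.1 kcal/mol. Across the 453 steps counted in this class, the median shift of the barrier is +1.3 kcal/mol; eight of ten lie between +1.0 kcal/mol and +2.1 kcal/mol; this step, itself counted, lies within that span. Where a further step of this class comes in, to get the barrier in the SMD model of acetonitrile, add 1.3 kcal/mol to the one in the conductor-like model of acetonitrile; the margin that goes with the estimate is 0.8 kcal/mol, the span's greatest distance from the median; what the margin covers is the shift's spread among the counted steps, not a model's error; with 0.8 kcal/mol of margin on 1.3 kcal/mol, eight cases of ten share the sign of the shift, while its size runs from +1.0 kcal/mol to +2.1 kcal/mol. For the step at hand, 36.7 kcal/mol plus 1.3 kcal/mol gives 38.0 kcal/mol; the calculation in the SMD model of acetonitrile gives 37.8 kcal/mol; the gap, 0.2 kcal/mol, lies inside the margin; had nothing been added, 1.1 kcal/mol would lie between the two.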